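`COC(OC)c1ccc(-[c:1]2[n:3][s:6][c:2](=O)[o:9]2)cc1`

An aryl ring sits on C1 and a carbonyl oxygen sits on C2 in this reaction as drawn: `COC(OC)c1ccc(-[c:1]2[n:3][s:6][c:2](=O)[o:9]2)cc1>>COC(OC)c1ccc([C:1]#[N+:3][S-:6])cc1.O=[C:2]=[O:9]`. As drawn, from left to right, this step is a loss of carbon dioxide from a 1,3,4-oxathiazol-2-one to a nitrile sulfide.

What do you see in the reactant, `COC(OC)c1ccc(-[c:1]2[n:3][s:6][c:2](=O)[o:9]2)cc1`? Start with the ring. It has five atoms, and you can walk round it as C1, N3, S6, C2, O9 and back to C1. Now look at what each of those atoms carries. C1 bears the benzene ring, and at the position opposite C1 that benzene ring holds a dimethoxymethyl group: one carbon with one hydrogen and two methoxy groups. None of its atoms carries a label. C2 bears the carbonyl oxygen outside the five-membered ring, and its neighbours inside that ring are S6 and O9. C1 has N3 and O9 as its neighbours in the ring.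

Which bonds have to go? Two break: C1-O9 and S6-C2. Those two breaks take C2, O9 and the carbonyl oxygen out of the ring as one molecule, `O=[C:2]=[O:9]`, in which C2-O9 rises to a double bond. What is left is an open chain, `COC(OC)c1ccc([C:1]#[N+:3][S-:6])cc1`. In it, C1-N3 rises to a triple bond, N3 bears a formal positive charge, and S6 bears a formal negative charge at the end of the chain. And the link between nitrogen and sulfur? It stands on both sides of the arrow.

The geometries come from B3LYP-D3(BJ)/def2-SVP; the barriers, electronic energies in the gas phase, count from the reactant at its lowest located minimum. This step's barrier is 33.7 kcal/mol at B3LYP-D3(BJ)/def2-SVP and 41.3 kcal/mol at ωB97M-V/def2-TZVP: it moves by +7.6 kcal/mol. Among the 97 steps of its class computed alike the median move is +7.5 kcal/mol; between +6.5 kcal/mol and +8.0 kcal/mol lie eight of ten: this step lies inside that span. Add the class's median to a barrier at B3LYP-D3(BJ)/def2-SVP: in eight of ten or more of these steps the sum lay within 1.0 kcal/mol of the barrier at ωB97M-V/def2-TZVP; on a next step of the class allow for as much. This step's own sum, 41.2 kcal/mol, misses its barrier at ωB97M-V/def2-TZVP by 0.1 kcal/mol: within the allowance.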